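`CCC/[CH:6]=[CH:5]/[CH2:7][O:4][C:9](C)=[CH2:3]`

I start with the ring. Six atoms carry all the change: C3, C9, O4, C7, C5, C6. I read them off the reactant `CCC/[CH:6]=[CH:5]/[CH2:7][O:4][C:9](C)=[CH2:3]`. C3 is the terminal methylene of the enol ether. C9 bears the methyl group and is bonded to O4. O4 is bonded to C7, the allylic methylene. C7 is joined to C5, and C5 is double-bonded to C6, which carries the propyl chain. C3 and C6 are the two ends of this chain of six atoms.

Now the product, `CCC[C@@H:6]([CH2:3][C:9](C)=[O:4])[CH:5]=[CH2:7]`. C3-C6 forms. O4-C7 breaks. C9-O4 rises to a double bond, which gives the ketone. C7-C5 rises to a double bond, which gives the vinyl group. C3-C9 drops to a single bond. C5-C6 drops to a single bond. C6 becomes a stereocentre. One bond forms, one breaks, four change order, all in the same step. At the saddle point the six reacting atoms close to a ring, and its shape is a boat.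

How high is this saddle point above the reactant? And does one saddle point have just one barrier? I need a convention before any number: energies are given in electronic energy at ωB97M-V/def2-TZVP//B3LYP-D3(BJ)/def2-SVP in the gas phase, unless something else is named, and a barrier is counted from the reactant at its lowest located minimum.

With that fixed, the calculation gives a barrier in electronic energy above the reactant at its lowest located minimum at ωB97M-V/def2-TZVP//B3LYP-D3(BJ)/def2-SVP in the gas phase that comes to 35.6 kcal/mol.

What do other levels make of the same geometries? Side by side, the barrier in electronic energy above the reactant at its lowest located minimum in the gas phase, always with the saddle point and the minima on both sides as optimised at B3LYP-D3(BJ)/def2-SVP, comes to 29.9 kcal/mol at B3LYP-D3(BJ)/def2-SVP, 32.5 kcal/mol at B3LYP/6-31G(d), 36.9 kcal/mol at ωB97X-D/def2-SVP and 35.6 kcal/mol at ωB97M-V/def2-TZVP.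

Next I take each shift against the geometry's own level. In the one case, going from B3LYP-D3(BJ)/def2-SVP to B3LYP/6-31G(d)//B3LYP-D3(BJ)/def2-SVP, in electronic energy in the gas phase, raises the barrier, counted from the reactant at its lowest located minimum, by 2.5 kcal/mol. In the other, going from B3LYP-D3(BJ)/def2-SVP to ωB97X-D/def2-SVP//B3LYP-D3(BJ)/def2-SVP, in electronic energy in the gas phase, raises the barrier, counted from the reactant at its lowest located minimum, by 6.9 kcal/mol.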